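Two bonds have to be made in `C[N-:9][N+:5]#[C:7]C(F)(F)F.CN(C)[C:2]#[N:3]>>CN(C)[c:2]1[n:9](C)[n:5][c:7](C(F)(F)F)[n:3]1`, C7-N3 and N9-C2, and none has to be broken. The step drawn here, read from left to right, is a 1,3-dipolar cycloaddition of a nitrile imine to a nitrile. The nitrile imine carries its formal negative charge on N9, which also bears a methyl group, and its formal positive charge on the central atom N5. N5 is joined to N9 by a single bond and to C7 by a triple bond, and C7 bears a trifluoromethyl group. The nitrile is dimethylcyanamide: C2 is triply bonded to N3 and bears a dimethylamino group, and N3 is terminal, with no substituent. The product holds a new five-membered ring and no formal charges; N3 now has C7 as a neighbour, and N9 carries C2 beside its methyl group. In a Kekulé drawing of that ring, C7-N5 and N3-C2, triple in the reactants, are double bonds. On geometries from B3LYP-D3(BJ)/def2-SVP throughout: electronic energies in the gas phase, with barriers from the separated molecules. 2.4 kcal/mol at B3LYP-D3(BJ)/def2-SVP, 6.7 kcal/mol at B3LYP-D3(BJ)/def2-TZVP: this step's barrier moves by +4.3 kcal/mol between the two. That move has a median of +3.6 kcal/mol in its class (39 steps computed alike) and runs from +2.6 kcal/mol to +4.2 kcal/mol in eight of ten: this step lies over the upper end of that span. For a next step computed alike expect the barrier at B3LYP-D3(BJ)/def2-TZVP within 1.0 kcal/mol of its barrier at B3LYP-D3(BJ)/def2-SVP plus the class's median: in the class itself that held for eight of ten or more of the steps. If nothing is added, this step's barrier at B3LYP-D3(BJ)/def2-SVP is 4.3 kcal/mol off the one at B3LYP-D3(BJ)/def2-TZVP; adding the median gives 6.0 kcal/mol and leaves 0.7 kcal/mol: within the allowance; the allowance is the longer of the span's two sides from the median, so a step beyond the end nearer the median can still lie within the allowance. This step is one of the 39 steps counted.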